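Let us put the step on the board and take it slowly: `COC[N:6]=[N+:3]=[N-:7].COC(=O)[C:2]#[C:8]C(F)(F)F>>COC[n:6]1[n:3][n:7][c:2](C(=O)OC)[c:8]1C(F)(F)F`. The forecaster thought of the azide's two end nitrogens closing onto the two alkyne carbons. The step drawn here, read from left to right, is a 1,3-dipolar cycloaddition of an azide to an alkyne. Partner A is `COC[N:6]=[N+:3]=[N-:7]`, which bears N3, N6 and N7, and partner B is `COC(=O)[C:2]#[C:8]C(F)(F)F`, which bears C2 and C8.

We read the labels off the drawing. N6 carries the methoxymethyl group and N7 is the terminal nitrogen, with N3 between them. C2 carries the ester group and C8 carries the trifluoromethyl group. C8-C2 is the triple bond of partner B. Two new bonds are drawn, N6-C8 and N7-C2, and the product holds a five-membered ring of N6, N3, N7, C2 and C8.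

Let us stay with the forecaster for a while and look at the structures alone. The forecaster reasoned that the ester group and the trifluoromethyl group would pull electron density from the triple bond. It reasoned that the main interaction should be the azide's filled orbital donating into the alkyne's empty orbital. That pairing should lower the barrier against an unactivated alkyne, but the forecaster assumed that loss of entropy and distortion of both linear partners would still have to be paid for. The forecaster concluded with one firm figure for the barrier.

Then come the two new bonds. The forecaster mistook the terminal N7 for the more nucleophilic end, which in an azide is the substituted nitrogen, here N6. It reasoned, also mistakenly, that C2 should be the more electrophilic alkyne carbon because of its conjugation to the ester carbonyl, when that conjugation in fact makes the far carbon, C8, electrophilic. N7-C2 was therefore expected to be the more advanced bond at the transition state. On the same mistaken premises, the forecaster judged N6-C8 to be electronically less favored, and it expected that bond to stay the longer of the two. Both forming bonds were expected to be long beside the final ring bonds, and the alkyne was expected to have only begun to bend. The forecaster concluded that the transition state should sit on the early side of the midpoint.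

Now we turn to the calculation, and from here on unless the sentence names something else, read every energy as free energy (low modes after Grimme, 1 atm) at ωB97M-V/def2-TZVP on geometries from B3LYP-D3(BJ)/def2-SVP in the gas phase and every barrier as measured from the complex of the two partners. The climb comes out as a barrier of 18.0 kcal/mol above the complex of the two partners, in free energy (low modes after Grimme, 1 atm) at ωB97M-V/def2-TZVP//B3LYP-D3(BJ)/def2-SVP in the gas phase. The blind forecast of 25.0 kcal/mol for the barrier in free energy (low modes after Grimme, 1 atm) above the complex of the two partners at ωB97M-V/def2-TZVP//B3LYP-D3(BJ)/def2-SVP in the gas phase came out 7.0 kcal/mol too high. Taking the whole step, we write down a reaction energy that comes to -66.0 kcal/mol between the minima at the two ends of the path, in free energy (low modes after Grimme, 1 atm) at ωB97M-V/def2-TZVP//B3LYP-D3(BJ)/def2-SVP in the gas phase.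

We leave the heights there and go to the frontier orbitals. Partner A has the HOMO of partner A at -7.3 eV at B3LYP-D3(BJ)/def2-SVP and the LUMO of partner A at -0.8 eV at B3LYP-D3(BJ)/def2-SVP. Partner B has the HOMO of partner B at -8.4 eV at B3LYP-D3(BJ)/def2-SVP and the LUMO of partner B at -2.1 eV at B3LYP-D3(BJ)/def2-SVP. The gap from the HOMO of partner A to the LUMO of partner B at B3LYP-D3(BJ)/def2-SVP, 5.2 eV, is smaller than the gap from the HOMO of partner B to the LUMO of partner A at B3LYP-D3(BJ)/def2-SVP, 7.5 eV.

Next comes the saddle point itself, one new bond at a time. The optimised structure has N6-C8 measuring 2.07 Å at the transition state. The forecast of 2.35 Å for N6-C8 came out 0.28 Å too long. The other contact shows N7-C2 measuring 2.28 Å. On that distance, the forecast of 2.15 Å for N7-C2 came out 0.13 Å too short, which counts as a hit. In the finished ring we write down N6-C8 measuring 1.36 Å at the product end of the path and N7-C2 measuring 1.36 Å.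

Distances are one measure on the board, and the electrons give us another. Charges are IAO charges and bond orders are Wiberg bond orders in the IAO basis, at B3LYP-D3(BJ)/def2-SVP. At the saddle point the new bonds carry an N6-C8 bond order of 0.33 at the transition state and an N7-C2 bond order of 0.25. The bonds inside the partners stand at an N6-N3 bond order of 1.45, an N3-N7 bond order of 2.19 and a C8-C2 bond order of 2.42.

Let us pair up the charges on the four atoms that meet, each atom with itself. We set N6 with a charge of -0.32 e at the reactant end of the path beside N6 with a charge of -0.20 e at the transition state. We set N7 with a charge of -0.20 e at the reactant end of the path beside N7 with a charge of -0.12 e at the transition state. On partner B we have C8 with a charge of -0.05 e at the reactant end of the path beside C8 with a charge of -0.07 e at the transition state. The last pair is C2 with a charge of -0.03 e at the reactant end of the path beside C2 with a charge of -0.07 e at the transition state.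

How far have the two new bonds come? N6-C8 stands at 25% of its change in bond order, and N7-C2 stands at 19% of its change in bond order. The forecast that N7-C2 would be the more advanced bond does not hold: N6-C8 is both shorter and further along. On average the two forming bonds stand at 22% of their change in bond order. That brings us to the look of the transition state: the blind forecast that the transition state would be early holds: the transition state is early.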